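Bonds to make and break in `CC(C)(C)[C:5](=[CH2:8])[CH-:6][N+:2](C)=[CH2:4]>>CC(C)(C)[C:5]1=[CH:6][N:2](C)[CH2:4][CH2:8]1`: C4-C8 forms, joining the two methylene ends of the chain, N2-C4 drops to a single bond, C5-C8 drops to a single bond, and C6-C5 rises to a double bond, all in the same step, with no bond cut outright. Worth keeping straight for later: the reactant is an open chain running C8, C5, C6, N2, C4, neutral overall, with formal charges on two neighbouring atoms. N2 is the positive one, double-bonded to C4 and carrying a methyl group. C6 is the negative one and bears a single hydrogen. C5 carries a tert-butyl group and stands between C6 and C8, with its double bond going to C8. C4 and C8 each bear two hydrogens. The product has a new five-membered ring of one nitrogen and four carbons, with no formal charge left anywhere. In it N2 bears three single bonds, and C4 and C8 are ring methylene groups with single bonds on both sides.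

The numbers of 49 reactions of our own computing, each, as drawn, a 1,5-electrocyclisation of a C-vinyl azomethine ylide, stand together on a card (a summary in numbers, counted over reactions of one class) of this reaction's class; these reactions all start from an N-methyl azomethine ylide with a CH2 end and a 1-substituted vinyl group on its other carbon, or an azomethine ylide with a CH2 end and a prop-1-en-2-yl group on its other carbon and a carbon group on nitrogen. Electronic energies throughout, at ωB97M-V/def2-TZVP//B3LYP-D3(BJ)/def2-SVP in the gas phase; barriers are measured from the minimum at the reactant end of the path. From 7.5 kcal/mol to 10.5 kcal/mol run the middle eight tenths of the card's barriers; the median of all is 8.8 kcal/mol. On its own members, one left out at a time, the card's estimate errs by 1.0 kcal/mol on the mean and stays within two kcal/mol for 88% of them. For this reaction, left out of the count, the card says 8.8 kcal/mol. Computed for this reaction itself, the barrier is 9.6 kcal/mol. Held against the range that eight in ten of the card's barriers fill, this barrier lies inside it. The estimate came out 0.8 kcal/mol too low, a miss about as large as the card's mean error of 1.0 kcal/mol. At the saddle point, for C4-C8 eight of ten of the card's reactions have 2.43 Å to 2.54 Å, the card estimates 2.50 Å, and the calculation gives 2.50 Å.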